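Four bonds do the work in `CC(O)[CH:8](N(C)[C:4](C)=[O:3])[OH:1]>>CC(O)[C:8](N(C)[CH:4](C)[OH:3])=[O:1]`. C4-H8 forms and O3-H1 forms; C8-H8 breaks and O1-H1 breaks. Between the two drawn structures, C8-O1 rises to a double bond and C4-O3 drops to a single bond. Read plainly, one carbon gives up a hydrogen and its hydroxyl hydrogen, and the acetyl carbonyl group takes both.

Look at the neighbours. C8 carries the hydroxyl group with O1, the hydrogen H8, the nitrogen, and a side chain with a further hydroxyl group. C4 is the amide carbonyl carbon, with a methyl group and the same nitrogen on it. So C8 and C4 are held one atom apart by that nitrogen. The reacting atoms C8, H8, C4, O3, H1 and O1 make a ring of six at the saddle point. The product `CC(O)C(=O)N(C)C(C)O` is again an amide with a hydroxyl-bearing carbon on nitrogen, as the reactant `CC(=O)N(C)C(O)C(C)O` is; the two functions have swapped sides.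

Two hydrogens change partners, one between carbons and one between oxygens. Where does each sit at the saddle point? The calculation gives 1.58 Å for C4-H8 and 1.04 Å for O3-H1 and 1.28 Å for C8-H8 and 1.60 Å for O1-H1 at the transition state.

How far has each bond changed there? A word on the measures: the charges are IAO charges and the bond orders are of Wiberg's kind, in the IAO basis, at B3LYP-D3(BJ)/def2-SVP on the data set's geometries. For the hydrogen between the oxygens, O1-H1 has made 79% of its change in bond order at the transition state, and O3-H1 has made 78% of its change in bond order. For the hydrogen between the carbons, C8-H8 has made 40% of its change in bond order, and C4-H8 has made 31% of its change in bond order. Setting the two transfers side by side, O1-H1 is further along than C8-H8 at the transition state, and at the transition state, C4-H8 is less advanced than O3-H1. As a single figure for this unevenness the calculation gives a synchronicity of 0.75 at the transition state.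

What kind of hydrogen sits between the carbons, and what do its two carbons carry? The calculation gives H8 with a charge of 0.08 e at the transition state, next to C8 with a charge of 0.29 e and C4 with a charge of 0.42 e.

Does the saddle point look like one side or the other? Here on average the four forming and breaking bonds stand at 57% of their change in bond order, and the saddle point is central.

Now the cost. On the energies: unless something else is named, an energy here is an electronic energy at B3LYP-D3/TZVP in the gas phase, and a barrier is counted from the reactant as the data set optimised it on its own. The RGD1 data set reports no path followed from this saddle point at a DFT level; it assigned the saddle point to this reaction with a trained classifier; the energies, at B3LYP-D3/TZVP, are the set's own, and the bond orders and charges are ours, at B3LYP-D3(BJ)/def2-SVP on the set's geometries. For the forward step the calculation gives a barrier of 66.4 kcal/mol in electronic energy at B3LYP-D3/TZVP in the gas phase (above the reactant as the data set optimised it on its own). How do the two amides compare? The calculation gives a reaction energy of 0.6 kcal/mol in electronic energy at B3LYP-D3/TZVP in the gas phase (between the molecules of the two sides, each as the data set optimised it on its own). For the way back it gives a 65.8 kcal/mol reverse barrier in electronic energy at B3LYP-D3/TZVP in the gas phase (above the product as the data set optimised it on its own).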